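Opening thought on seeing `[F:7][C:1][F:3].CC(C)C(C)(C)[C:6]#[CH:5]>>CC(C)C(C)(C)[C:6]1=[CH:5][C@@:1]1([F:7])[F:3]`: a carbene carbon bearing two fluorines meets a triple bond at the end of a carbon chain. As drawn, from left to right, this step is an addition of a singlet carbene to an alkyne (a cyclopropene forms). Partner A is `[F:7][C:1][F:3]`, which bears C1, F3 and F7, and partner B is `[CH:5]#[C:6]C(C)(C)C(C)C`, which bears C5 and C6.

Reading the drawing first. C5 is the terminal alkyne carbon and keeps its hydrogen. C6 carries a tertiary alkyl group, a carbon with two methyl groups and an isopropyl group on it. The bonds that have to form are C1-C5 and C1-C6, and C5-C6 is drawn triple on the left and double on the right. The product has a three-membered ring with the double bond inside it and both fluorines on the saturated corner.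

Now the forecaster's reasoning, from the structures alone. The forecaster reasoned that fluorine lone pairs feeding the empty p orbital of the carbene carbon would leave a sluggish electrophile. It reasoned that an alkyne would also be a weaker nucleophile than an alkene. The forecaster concluded that the pair should face a real barrier above their complex, and that they should have no barrierless collapse. Next came the shape of the approach. The forecaster thought the tertiary alkyl group should shield C6. It reasoned that the carbene would lean toward the open terminal carbon C5. The forecaster expected C1-C5 to be the shorter of the two distances at the transition state, and C1-C6 to be the longer. Last came the position of the transition state on the path. The forecaster argued that two new sigma bonds for one lost pi bond would release a great deal of energy. It concluded that the transition state should be early.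

Now the calculation, starting with the frontier orbitals of the two partners taken apart. Partner B has the HOMO of partner B at -7.2 eV at B3LYP-D3(BJ)/def2-SVP and the LUMO of partner B at 1.3 eV at B3LYP-D3(BJ)/def2-SVP. Partner A has the HOMO of partner A at -8.2 eV at B3LYP-D3(BJ)/def2-SVP and the LUMO of partner A at -2.4 eV at B3LYP-D3(BJ)/def2-SVP. Crossing the two, the gap from the HOMO of partner A to the LUMO of partner B at B3LYP-D3(BJ)/def2-SVP, 9.5 eV, is larger than the gap from the HOMO of partner B to the LUMO of partner A at B3LYP-D3(BJ)/def2-SVP, 4.9 eV.

A note on convention for my later self: the level is ωB97M-V/def2-TZVP//B3LYP-D3(BJ)/def2-SVP in the gas phase and the energies are given in electronic energy, unless something else is named; a barrier is counted from the complex of the two partners. The path runs in one stage. Between its two ends the calculation has a -47.4 kcal/mol reaction energy in electronic energy between the minima at the two ends of the path at ωB97M-V/def2-TZVP//B3LYP-D3(BJ)/def2-SVP in the gas phase.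

Next question: how high is the climb from the complex? Keeping the structures of the saddle point and of the minima on both sides as B3LYP-D3(BJ)/def2-SVP gave them, the barrier in electronic energy above the complex of the two partners in the gas phase is 9.9 kcal/mol at B3LYP-D3(BJ)/def2-SVP, 10.7 kcal/mol at B3LYP-D3(BJ)/def2-TZVP, 13.2 kcal/mol at M06-2X/def2-TZVP, 13.1 kcal/mol at ωB97X-D/6-311+G(d,p) and 15.0 kcal/mol at ωB97M-V/def2-TZVP. The blind forecast of 10.0 kcal/mol for the barrier in electronic energy above the complex of the two partners at ωB97M-V/def2-TZVP//B3LYP-D3(BJ)/def2-SVP in the gas phase came out 5.0 kcal/mol too low.

What does it cost each partner to take up its shape at the transition state? Partner A carries an electronic distortion energy of partner A of 0.8 kcal/mol at B3LYP-D3(BJ)/def2-SVP in the gas phase. Partner B carries an electronic distortion energy of partner B of 7.2 kcal/mol at B3LYP-D3(BJ)/def2-SVP in the gas phase. Between the two, the calculation has an electronic interaction energy of -2.4 kcal/mol between the two distorted partners at the transition state at B3LYP-D3(BJ)/def2-SVP in the gas phase.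

Now the two forming bonds, one at a time. The optimised transition state has C1-C5 at 2.47 Å at the transition state. The forecast of 2.10 Å for C1-C5 came out 0.37 Å too short. The other forming bond stands at C1-C6 at 1.94 Å. The forecast of 2.45 Å for C1-C6 came out 0.51 Å too long. For scale, the ring in the computed product has C1-C5 at 1.45 Å at the product end of the path and C1-C6 at 1.45 Å.

For the look of the transition state I need bond orders, and here the bond orders are of Wiberg's kind, in the IAO basis, at B3LYP-D3(BJ)/def2-SVP. The structure shows C1-C5 with a bond order of 0.36 at the transition state and C1-C6 with a bond order of 0.42. The triple bond of partner B appears as C5-C6 with a bond order of 2.45. On partner A the two bonds to fluorine appear as F7-C1 with a bond order of 1.05 and C1-F3 with a bond order of 1.05. Measured from one end of the path to the other, C1-C5 has made 34% of its change in bond order, and C1-C6 has made 41% of its change in bond order. The two forming bonds have made 38% of their change in bond order on average. As for the position of this saddle point on the path, the blind forecast that the transition state would be early holds: this is an early transition state.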